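At the reactant end of the path no bond has started to change, and the two partners are the molecules on the left of this reaction: `O=c1o[cH:2][cH:9][cH:4][cH:5]1.COB(OC)[C:6]#[CH:1]>>COB(OC)[C:6]1=[CH:1][C@@H:5]2C(=O)O[C@H:2]1[CH:9]=[CH:4]2`.

As drawn, from left to right, this step is a Diels-Alder reaction of a 2-pyrone with an alkyne.

One partner is a six-membered ring made of the ring oxygen, C2, C9, C4, C5 and the carbonyl carbon, with the carbonyl oxygen outside the ring. C2 is bonded to the ring oxygen, and C5 is bonded to the carbonyl carbon. Drawn with localised bonds, the ring has double bonds at C9-C2 and C5-C4, with the single bond C4-C9 between them. The other partner is an alkyne with a triple bond between C1 and C6. C1 carries a hydrogen, and C6 carries a boron atom with two methoxy groups.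

Two bonds form, C5-C1 and C2-C6. Each joins a ring carbon to an alkyne carbon. On the right of the reaction, C5 and C2 are linked by three bridges of two atoms each: C1 and C6, C4 and C9, and the carbonyl carbon with the ring oxygen. In the old ring, C5-C4 and C9-C2 drop to a single bond and C4-C9 rises to a double bond. C1-C6, triple on the left, is double on the right. The boron atom stays on C6.

For the numbers ahead, the level is B3LYP-D3(BJ)/def2-SVP in the gas phase, the energies are given in electronic energy and a barrier is counted from the complex of the two partners, unless something else is named. By bond order is meant the Wiberg bond order in the IAO basis, by charge the IAO charge.

The atoms to watch on the climb are the pairs C5 and C1, C2 and C6. 25% of the way along the stretch of the path in which the bonds change, the electronic energy at B3LYP-D3(BJ)/def2-SVP in the gas phase lies 19.8 kcal/mol above the complex of the two partners; C5-C1 measures 2.29 Å (bond order 0.19), C2-C6 measures 2.49 Å (0.13).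

Where on this stretch does the transition state lie? 43% of the stretch of the path in which the bonds change lies before the transition state.

How high does that saddle point stand? The climb comes out as a barrier that comes to 24.0 kcal/mol in electronic energy above the complex of the two partners at B3LYP-D3(BJ)/def2-SVP in the gas phase. Beside it stands a barrier that comes to 26.2 kcal/mol in electronic energy above the complex of the two partners at ωB97M-V/def2-TZVP//B3LYP-D3(BJ)/def2-SVP in the gas phase.

How far has the change in bond order gone at the saddle point? The two forming bonds have made 37% of their change in bond order at the transition state, on average: by that measure (under 40% early, over 60% late) it is early; where it lies on the way, in per cent of the stretch, is another measure. The path runs in one stage.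

Beyond the saddle point, the same four atoms are the ones to look at, C5 with C1 and C2 with C6. 98% of the way along the stretch of the path in which the bonds change, the electronic energy at B3LYP-D3(BJ)/def2-SVP in the gas phase lies 13.1 kcal/mol below the complex of the two partners; C5-C1 measures 1.57 Å (bond order 0.95), C2-C6 measures 1.64 Å (0.90).

The path goes on beyond the point at 98% of that stretch: the energy there is still 11.3 kcal/mol above the minimum at the product end of the path. The calculation finds a reaction energy of -24.4 kcal/mol in electronic energy between the minima at the two ends of the path at B3LYP-D3(BJ)/def2-SVP in the gas phase.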